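Start with what is drawn. The reactant `C[CH:2](C)[CH:8](N)[CH:6]=O` is an aldehyde whose formyl carbon C6 hangs on C8. C8 also carries the amino group and is joined to C2. C2 bears two methyl groups and the hydrogen H2. The products are `C[C:2](C)=[CH:8]N` and `O=[CH2:6]`. To get there, C2-H2 breaks, C6-H2 forms and C8-C6 breaks, while C8-C2 rises to a double bond. The hydrogen ends up on the formyl carbon, so the reacting atoms H2, C2, C8 and C6 make a ring of four atoms at the transition state.

What would one expect from that alone? The forecaster reasoned that a hydrogen crossing inside so small a ring, tied to the cleavage of a carbon-carbon bond, should be costly. It thought that the amino group on C8 would help the new double bond and the departure of C6, and that the two methyl groups on C2 would ease the release of H2. The forecaster judged that splitting one molecule into two pieces would cost energy, and it reasoned that the transition state should therefore come late. Within the hydrogen transfer, the forecaster pictured C2-H2 stretching before C6-H2 would shorten to a bonding distance. The forecaster assumed a single transition state with nothing in between, so it expected one stage.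

Now along the path. Two conventions are needed: the level is B3LYP-D3(BJ)/def2-SVP in the gas phase and the energies are given in electronic energy, unless something else is named; a barrier is counted from the minimum at the reactant end of the path. Also, by bond order is meant the Wiberg bond order in the IAO basis, by charge the IAO charge.

The thing to watch on the way to the top is where H2 stands between its two carbons, and what the bond from C8 to the formyl carbon is doing meanwhile. In the calculation, at 25% of the stretch of the path in which the bonds change the electronic energy at B3LYP-D3(BJ)/def2-SVP in the gas phase is 44.1 kcal/mol above the minimum at the reactant end of the path, with C6-H2 at 1.52 Å (bond order 0.19), C2-H2 at 1.21 Å (0.69), C8-C6 at 1.60 Å (0.88).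

Where is the top of the hill? The computed path has the transition state comes at 46% of the stretch of the path in which the bonds change. The climb comes out as a barrier in electronic energy above the minimum at the reactant end of the path at B3LYP-D3(BJ)/def2-SVP in the gas phase that comes to 64.3 kcal/mol. A single-point check on the same geometries yields a barrier in electronic energy above the minimum at the reactant end of the path at ωB97M-V/def2-TZVP//B3LYP-D3(BJ)/def2-SVP in the gas phase that comes to 66.9 kcal/mol. On the size of that number, the blind forecast of 72.0 kcal/mol for the barrier in electronic energy above the minimum at the reactant end of the path at B3LYP-D3(BJ)/def2-SVP in the gas phase lies 7.7 kcal/mol over the calculated value. As for the place of the saddle point, the blind forecast that the transition state would be late does not hold: judged by how far the bond changes have come, the transition state is central.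

Beyond the top, look again at the same three bonds, and above all at the link between C8 and the leaving formyl carbon. On the product side, at 74% of the stretch of the path in which the bonds change the electronic energy at B3LYP-D3(BJ)/def2-SVP in the gas phase is 48.5 kcal/mol above the minimum at the reactant end of the path, with C6-H2 at 1.12 Å (bond order 0.88), C2-H2 at 2.09 Å (0.01), C8-C6 at 1.95 Å (0.34).

Do the bonds change as one, or in sequence? For the hydrogen's old bond and the carbon-carbon bond the calculation is clear: along the path C2-H2 changes before C8-C6. And the hydrogen's new bond? Along the path C8-C6 lags behind C6-H2. That leaves the two bonds to H2 themselves. The blind forecast that C2-H2 would change before C6-H2 along the path has the numbers leaning in its favour: the bond orders put C2-H2 ahead, though not by enough on every measure for a firm call. Last, the overall form of the path: the forecast that the path would run in one stage holds: the path runs in one stage.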